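The nitrone `C1CC1[N+:6](=[CH2:2])[O-:5]` offers two reacting ends: C2, a methylene carbon that carries only hydrogens and is double-bonded to N6, and O5, the oxygen on that same nitrogen. N6 bears a cyclopropyl group and the formal positive charge, and O5 bears the formal negative charge. The alkyne `C[C:4]#[C:9]c1ccccc1Cl` is unsymmetrical: C4 bears a methyl group, and C9 bears a phenyl ring with a chlorine in the ortho position.

The nitrone can add across the triple bond in two orientations. Path 1 is drawn as `C1CC1[N+:6](=[CH2:2])[O-:5].C[C:4]#[C:9]c1ccccc1Cl>>C[C:4]1=[C:9](c2ccccc2Cl)[O:5][N:6](C2CC2)[CH2:2]1`: C2-C4 forms and O5-C9 forms, which puts the oxygen on the aryl-bearing carbon. Path 2 is drawn as `C1CC1[N+:6](=[CH2:2])[O-:5].C[C:4]#[C:9]c1ccccc1Cl>>C[C:4]1=[C:9](c2ccccc2Cl)[CH2:2][N:6](C2CC2)[O:5]1`: C2-C9 forms and O5-C4 forms, which puts the oxygen on the methyl-bearing carbon. Each product holds a ring of five atoms, closed through C2, N6, O5 and the two former alkyne carbons, and in each C2-N6 drops to a single bond and C4-C9 drops from a triple to a double bond.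

The forecaster reasoned that the aryl ring was the larger substituent and that the ortho chlorine would enlarge it further. It reasoned that the ring would sit best next to O5, mistakenly taking that to be the end far from the cyclopropyl group on N6, though O5 and C2 are both bonded directly to N6. On that premise, it thought that a methyl group would lie near the nitrogen substituent and would cost little. The forecaster argued that C9 would be better able to carry developing charge or radical character, since the ring would conjugate with the forming double bond. It reasoned that O5 should attach to the aryl-bearing carbon and that C2 should attach to the methyl-bearing C4. The forecaster argued that path 2 would force the ring toward the nitrogen side (again a mistake, since C9 is the same number of bonds from N6 in both products) and would pair oxygen with the methyl carbon. It thought that an internal alkyne would flatten the regiochemical bias. The forecaster expected that path 1 would have the lower barrier.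

The level is ωB97M-V/def2-TZVP//B3LYP-D3(BJ)/def2-SVP in the gas phase, the energies are given in electronic energy and a barrier is counted from the separated molecules, unless something else is named. On the order of the two barriers, the blind forecast that path 1 would have the lower barrier does not hold: the barrier in electronic energy above the separated molecules at ωB97M-V/def2-TZVP//B3LYP-D3(BJ)/def2-SVP in the gas phase on path 2, 11.9 kcal/mol, is lower than that on path 1, 14.1 kcal/mol. The blind forecast of 2.5 kcal/mol for the gap by which path 1 would lie below the other, both barriers taken in electronic energy above the separated molecules at ωB97M-V/def2-TZVP//B3LYP-D3(BJ)/def2-SVP in the gas phase, came out 4.7 kcal/mol too large. Path 2 is favoured over path 1, of the paths computed: the barrier in electronic energy above the separated molecules at ωB97M-V/def2-TZVP//B3LYP-D3(BJ)/def2-SVP in the gas phase of path 1 lies 2.2 kcal/mol above that of path 2. Between the two products, the reaction energy in electronic energy between the separate, relaxed molecules of the two sides at ωB97M-V/def2-TZVP//B3LYP-D3(BJ)/def2-SVP in the gas phase on path 1, -48.3 kcal/mol, is higher than that on path 2, -51.8 kcal/mol.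

Turning to the transition states, the reacting atoms form a ring of five atoms on each path. Path 1 reaches its saddle point with 2.09 Å for C2-C4 and 2.27 Å for O5-C9 at the transition state of path 1. For how far each bond has come, bond orders are Wiberg bond orders in the IAO basis, at B3LYP-D3(BJ)/def2-SVP. On this path, the two forming bonds have made 31% of their change in bond order on average at the transition state of path 1, and at the transition state of path 1, C2-C4 is further along than O5-C9. Path 2 reaches its saddle point with 2.19 Å for C2-C9 and 2.06 Å for O5-C4 at the transition state of path 2. Here the two forming bonds have made 33% of their change in bond order on average, and C2-C9 and O5-C4 are about equally far along at the transition state of path 2.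

Set side by side, the mean share of their change in bond order that the two forming bonds have made at the transition state of path 2, 33%, and that at the transition state of path 1, 31%, are about the same. On the balance between the two forming bonds, the synchronicity at the transition state of path 1, 0.75, is smaller than that at the transition state of path 2, 0.97. As for the position along the path, the transition state is early in both paths. Finally, the barrier in electronic energy above the separated molecules at B3LYP-D3(BJ)/def2-SVP in the gas phase on path 1, 8.2 kcal/mol, is higher than that on path 2, 7.1 kcal/mol.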